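Groups around the reacting atoms, read off the drawing: `COC(=O)C[C:8](/[CH:5]=[N:4]/C)=[N+:2]=[N-:7]>>COC(=O)C[c:8]1[cH:5][n:4](C)[n:7][n:2]1`. C8 carries the diazo group, with N2 bound to it and N7 at the end of the chain, and it also carries a methylene linked to the methyl ester group. C5 is the carbon next door, with one hydrogen on it. N4 is double-bonded to C5 and has a methyl group. N2 holds the formal plus charge and N7 the formal minus charge. The ester arm stays on C8 across the arrow, and the methyl group stays on N4.

The step drawn here, read from left to right, is a ring closure of an alpha-diazoimine to a 1,2,3-triazole.

N4-N7 is the new bond drawn. Joining N4 to N7 closes a five-membered ring of C8, C5, N4, N7 and N2, and that ring as drawn carries no formal charges.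

The saddle point and the minima on both sides were optimised at B3LYP-D3(BJ)/def2-SVP in the gas phase, and every other level here is a single point on those geometries. So what is open? How high is the barrier to closing N4-N7 at that level? How far does the number differ at the other levels? And how much energy separates the two sides?

Energies are given in electronic energy at B3LYP-D3(BJ)/def2-SVP in the gas phase, unless something else is named, and a barrier is counted from the reactant at its lowest located minimum.

Shifts go down in these notes ahead of the barriers. The order runs by the names of the levels: one functional after another, then one basis set after another. Set against B3LYP-D3(BJ)/def2-SVP, B3LYP/def2-SVP//B3LYP-D3(BJ)/def2-SVP moves the barrier, counted from the reactant at its lowest located minimum, by 0.1 kcal/mol, which counts as about the same, both in electronic energy in the gas phase.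

Three further levels share one functional name and differ in basis set. Taking them in turn, set against B3LYP-D3(BJ)/def2-SVP, M06-2X/6-31G(d)//B3LYP-D3(BJ)/def2-SVP raises the barrier, counted from the reactant at its lowest located minimum, by 2.1 kcal/mol, both in electronic energy in the gas phase. Next in line, set against B3LYP-D3(BJ)/def2-SVP, M06-2X/6-311+G(d,p)//B3LYP-D3(BJ)/def2-SVP raises the barrier, counted from the reactant at its lowest located minimum, by 2.8 kcal/mol, both in electronic energy in the gas phase. And with the third basis set, set against B3LYP-D3(BJ)/def2-SVP, M06-2X/def2-TZVP//B3LYP-D3(BJ)/def2-SVP raises the barrier, counted from the reactant at its lowest located minimum, by 3.6 kcal/mol, both in electronic energy in the gas phase.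

Now the barriers themselves, in that same order, with one extra level at the end. The calculation puts the step at a barrier of 9.6 kcal/mol in electronic energy above the reactant at its lowest located minimum at B3LYP-D3(BJ)/def2-SVP in the gas phase. Next comes a barrier of 9.6 kcal/mol in electronic energy above the reactant at its lowest located minimum at B3LYP/def2-SVP//B3LYP-D3(BJ)/def2-SVP in the gas phase. Then comes a barrier of 11.7 kcal/mol in electronic energy above the reactant at its lowest located minimum at M06-2X/6-31G(d)//B3LYP-D3(BJ)/def2-SVP in the gas phase. The fourth entry is a barrier of 12.4 kcal/mol in electronic energy above the reactant at its lowest located minimum at M06-2X/6-311+G(d,p)//B3LYP-D3(BJ)/def2-SVP in the gas phase. The fifth entry is a barrier of 13.2 kcal/mol in electronic energy above the reactant at its lowest located minimum at M06-2X/def2-TZVP//B3LYP-D3(BJ)/def2-SVP in the gas phase. The list closes with a barrier of 10.6 kcal/mol in electronic energy above the reactant at its lowest located minimum at ωB97M-V/def2-TZVP//B3LYP-D3(BJ)/def2-SVP in the gas phase.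

Now the reaction energies, again in the same order. Here the calculation finds a reaction energy of -23.6 kcal/mol in electronic energy between the separate, relaxed molecules of the two sides at B3LYP-D3(BJ)/def2-SVP in the gas phase. Next comes a reaction energy of -23.6 kcal/mol in electronic energy between the separate, relaxed molecules of the two sides at B3LYP/def2-SVP//B3LYP-D3(BJ)/def2-SVP in the gas phase. Then comes a reaction energy of -29.3 kcal/mol in electronic energy between the separate, relaxed molecules of the two sides at M06-2X/6-31G(d)//B3LYP-D3(BJ)/def2-SVP in the gas phase. The fourth entry is a reaction energy of -27.3 kcal/mol in electronic energy between the separate, relaxed molecules of the two sides at M06-2X/6-311+G(d,p)//B3LYP-D3(BJ)/def2-SVP in the gas phase. The fifth entry is a reaction energy of -26.7 kcal/mol in electronic energy between the separate, relaxed molecules of the two sides at M06-2X/def2-TZVP//B3LYP-D3(BJ)/def2-SVP in the gas phase. The list closes with a reaction energy of -28.9 kcal/mol in electronic energy between the separate, relaxed molecules of the two sides at ωB97M-V/def2-TZVP//B3LYP-D3(BJ)/def2-SVP in the gas phase.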